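Which bonds change in this step, and what barrier does it have? In `C[S@:1](=[O:7])[C:3](C)(CC1OCCO1)[CH3:2]>>C[S:1][OH:7].C[C:3](CC1OCCO1)=[CH2:2]`, the sulfur S1 carries a methyl group and the oxygen O7, and it is bonded to C3, which also bears a methyl group, the methyl carbon C2 and a methylene group. As drawn, from left to right, this step is a sulfoxide syn elimination. The reactant is one molecule, a sulfoxide in which S1 is drawn as a stereocentre and O7 is double-bonded to S1. The methylene group on C3 is bonded to the carbon between the two oxygen atoms of a five-membered ring. H2 is one of the three hydrogens on C2. The H2-O7 bond forms, while H2-C2 breaks and C3-S1 breaks. C2-C3 rises to a double bond. One product is a small molecule in which S1 bears its methyl group and a singly bonded O7, and O7 now bears the former H2. The other is an alkene in which C2 is a terminal methylene end and C3 bears no sulfur. Harmonic frequencies, geometries and energies all come from B3LYP-D3(BJ)/def2-SVP, gas phase; both barriers are heights above the reactant at its lowest located minimum; throughout this class one molecule passes through the saddle point. No vibration is ever at rest; what all of them keep at absolute zero is the zero-point energy, and its change enters the barrier. A correction of -4.1 kcal/mol leads from this step's barrier of 24.4 kcal/mol in electronic energy to 20.3 kcal/mol with zero-point energy. 127 steps counted for the class: a median correction of -3.9 kcal/mol, four in five between -4.3 kcal/mol and -3.6 kcal/mol; this step's correction lies inside that range. The class's lesson for a further step: electronic barrier less 3.9 kcal/mol for the barrier with zero-point energy; a margin of 0.4 kcal/mol covered at least four in five counted steps. Tried on this step: 24.4 kcal/mol with 3.9 kcal/mol taken off comes to 20.5 kcal/mol; the calculation gives 20.3 kcal/mol: 0.2 kcal/mol off, inside the margin. On the same geometries the more reliable ωB97M-V/def2-TZVP gives this step an electronic barrier of 34.6 kcal/mol.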